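What could the forecaster see, and what could it not? It had the structures, the bonds that change, the level and the medium, and it had no number of the calculation. The structures are the place to start, and the reader has the same view: `C[C:1](=[O:4])[C@@H:6](C1CCC1)[SiH:3](C)C>>C/[C:1]([O:4][SiH:3](C)C)=[CH:6]/C1CCC1`. As drawn, from left to right, this step is a 1,3-shift of a silyl group from carbon to oxygen.

Read the left side atom by atom. C1 is a carbonyl carbon: it bears a methyl group, it is double-bonded to O4, and it is joined to C6. C6 bears a hydrogen and a cyclobutyl group, and it also holds Si3. Si3 bears two methyl groups and a hydrogen. On the right, Si3 is bonded to O4, and C1 and C6 share a double bond, while the cyclobutyl group and the methyl groups stay where they were. So the Si3-O4 bond forms and the Si3-C6 bond breaks. C6-C1 rises to a double bond and C1-O4 drops to a single bond.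

Three questions stand open at this point: how high the barrier stands, how long the two changing bonds are at the transition state, and where that transition state lies between the two ends of the path. Somebody with only the drawing has to reason toward each.

The forecaster pictured Si3 bound to both C6 and O4 at the transition state, with silicon expanding its coordination. It reasoned that the carbon-silicon-oxygen angle would be forced close to a right angle, and it expected an energy cost from that. It expected a strongly exergonic step, since a silicon-oxygen bond should be much stronger than a silicon-carbon one. The forecaster concluded from the angle cost what the barrier would be. The forecaster thought both bonds would lie between their bound and unbound values at the transition state. It concluded that a synchronous exchange of bonds would make that transition state central.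

What does the calculation say? Before any energy can mean something, its terms have to be fixed. Unless something else is named, an energy here is a free energy (harmonic, 1 atm) at ωB97M-V/def2-TZVP on geometries from B3LYP-D3(BJ)/def2-SVP in the gas phase, and a barrier is counted from the minimum at the reactant end of the path.

What separates the two ends of the path? The calculation gives a -10.3 kcal/mol reaction energy in free energy (harmonic, 1 atm) between the minima at the two ends of the path at ωB97M-V/def2-TZVP//B3LYP-D3(BJ)/def2-SVP in the gas phase. And how high is the pass between them? The step demands a 33.4 kcal/mol barrier in free energy (harmonic, 1 atm) above the minimum at the reactant end of the path at ωB97M-V/def2-TZVP//B3LYP-D3(BJ)/def2-SVP in the gas phase. The blind forecast of 28.0 kcal/mol for the barrier in free energy (harmonic, 1 atm) above the minimum at the reactant end of the path at ωB97M-V/def2-TZVP//B3LYP-D3(BJ)/def2-SVP in the gas phase came out 5.4 kcal/mol too low.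

Is there a resting point anywhere between the ends? The path has a single stage.

Then the geometry, bond by bond. How far has Si3-C6 opened from its starting length? The optimised structures have Si3-C6 measuring 1.93 Å at the reactant end of the path and then Si3-C6 measuring 2.32 Å at the transition state. The forecast of 2.25 Å for Si3-C6 came out 0.07 Å too short, which counts as a hit.

The new bond needs its own two points, the finished length and the length at the saddle. The computed geometries show Si3-O4 measuring 1.69 Å at the product end of the path and Si3-O4 measuring 1.96 Å at the transition state. The forecast of 1.98 Å for Si3-O4 came out 0.02 Å too long, which counts as a hit.

A distance is only a distance; how much bonding stands at the saddle point is a separate question. The charges are IAO charges and the bond orders are of Wiberg's kind, in the IAO basis, at B3LYP-D3(BJ)/def2-SVP. In those terms the transition state has a bond order of 0.40 for Si3-O4 at the transition state and a bond order of 0.35 for Si3-C6. The skeleton between C6 and O4 has a bond order of 1.35 for C6-C1 and a bond order of 1.32 for C1-O4.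

Has charge moved as well? A charge at the saddle point needs its partner in the reactant. Si3 carries 0.95 e on Si3 at the reactant end of the path, then 1.06 e on Si3 at the transition state. O4 has -0.43 e on O4 at the reactant end of the path, then -0.54 e on O4 at the transition state. C6 has -0.41 e on C6 at the reactant end of the path, then -0.35 e on C6 at the transition state.

What remains is where the transition state lies between the two ends. Si3-O4 stands at 50% of its change in bond order, and Si3-C6 stands at 59% of its change in bond order. The two forming and breaking bonds have made 55% of their change in bond order on average, with a synchronicity of 0.92 at the transition state. The blind forecast that the transition state would be central holds: the transition state is central.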